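Student: In `O=C1CC[N+:2](=[CH2:1])[N-:9]1.N#CC[N:5]=[CH2:3]>>N#CC[N:5]1[CH2:1][N:2]2CCC(=O)[N:9]2[CH2:3]1`, which bonds change, and what does the transition state look like?

Tutor: Start with the bonds. C1-N5 and N9-C3 have to form, C1-N2 drops to a single bond, and N5-C3 drops to a single bond. As drawn, from left to right, this step is a 1,3-dipolar cycloaddition of an azomethine imine to an imine. Partner A is `[CH2:1]=[N+:2]1CCC(=O)[N-:9]1`, which bears C1, N2 and N9, and partner B is `[CH2:3]=[N:5]CC#N`, which bears C3 and N5.

Now look at what sits on the reacting atoms. In partner A, N2 carries the formal positive charge and the double bond to C1, while N9 carries the formal negative charge and is bonded to the carbonyl carbon. In partner B, N5 bears the cyanomethyl group. C1 and C3 are both methylene ends. The product holds two rings of five atoms that share one bond.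

That leaves several open questions. How far has each new bond come at the saddle point? Which partner gives electrons? What does it cost to bend each partner into shape? How high is the climb, and where does the step end?

Take the geometry to begin with. The optimised saddle point has the endo shape and a single imaginary frequency of 398i cm-1. Its two new bonds show lengths of 2.00 Å for C1-N5 and 2.06 Å for N9-C3 at the transition state. For comparison, the product has a C1-N5 distance of 1.47 Å at the product end of the path and an N9-C3 distance of 1.46 Å.

To say how far each bond has come, we need bond orders, and here the charges are IAO charges and the bond orders are of Wiberg's kind, in the IAO basis, at B3LYP-D3(BJ)/def2-SVP. The bond order of C1-N5 at the transition state, 0.43, and that of N9-C3, 0.40, are about the same. The two bonds drawn double in the reactants carry a bond order of 1.38 for C1-N2 at the transition state and a bond order of 1.50 for N5-C3. In terms of progress, C1-N5 has made 44% of its change in bond order, and N9-C3 has made 41% of its change in bond order. C1-N5 and N9-C3 are about equally far along at the transition state. Along the whole path, along the path the bonds change in one stage, and the saddle point is central.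

Next come the energies, and energies are given in free energy (harmonic, 1 atm) at PBE0-D3(BJ)/def2-SVP//B3LYP-D3(BJ)/def2-SVP in the gas phase, unless something else is named, and a barrier is counted from the separated molecules. Which pair of frontier orbitals lies closer? Here the gap from the HOMO of partner A to the LUMO of partner B at B3LYP-D3(BJ)/def2-SVP, 5.1 eV, is smaller than the gap from the HOMO of partner B to the LUMO of partner A at B3LYP-D3(BJ)/def2-SVP, 6.1 eV. The atoms can be followed as well. On partner A, C1 has a charge of -0.20 e on C1 at the reactant end of the path and then a charge of -0.09 e on C1 at the transition state. On partner B, N5 has a charge of -0.27 e on N5 at the reactant end of the path and then a charge of -0.30 e on N5 at the transition state.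

What about the cost of bending? In the calculation, the electronic distortion energy of partner A at B3LYP-D3(BJ)/def2-SVP in the gas phase, 15.9 kcal/mol, is larger than that of partner B, 6.8 kcal/mol. Against that cost stands an electronic interaction energy of -22.3 kcal/mol between the two distorted partners at the transition state at B3LYP-D3(BJ)/def2-SVP in the gas phase.

So how high is the climb? The computed path has a barrier of 13.8 kcal/mol in free energy (harmonic, 1 atm) above the separated molecules at PBE0-D3(BJ)/def2-SVP//B3LYP-D3(BJ)/def2-SVP in the gas phase. The step ends with a -24.6 kcal/mol reaction energy in free energy (harmonic, 1 atm) between the separate, relaxed molecules of the two sides at PBE0-D3(BJ)/def2-SVP//B3LYP-D3(BJ)/def2-SVP in the gas phase.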